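Which bonds have to be made and broken in `COC[N:6]=[N+:5]=[N-:9].FC(F)(F)Oc1ccc([C:2]#[N:8])cc1>>COC[n:6]1[n:5][n:9][n:8][c:2]1-c1ccc(OC(F)(F)F)cc1`?

As drawn, from left to right, this step is a 1,3-dipolar cycloaddition of an organic azide to a cyano group.

What is new on the right? Two bonds: N6-C2 forms between the substituted end of the azide and the carbon of the cyano group, and N9-N8 forms between the unsubstituted end of the azide and the nitrogen of the cyano group.

What is gone from the left? The drawing shows no bond gone. N6-N5 and N5-N9, both drawn double in the azide, and C2-N8, drawn triple in the cyano group, all stand as ring bonds in the product.

What are the two molecules on the left? One is an organic azide, a chain of three nitrogens running N6, N5, N9, with a positive formal charge on N5 and a negative formal charge on N9. The other is a benzene ring that carries the cyano group, and para to that group it carries a trifluoromethoxy group.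

What sits at the reacting atoms? N6 bears a methoxymethyl group, attached through its methylene carbon, and C2 bears the benzene ring. N9 and N8 carry no substituent.

What is the molecule on the right? It is a single molecule built on a new five-membered ring of four nitrogens and one carbon, drawn with no formal charges. The ring atoms run N6, N5, N9, N8, C2, and the ring closes from C2 back to N6. The methoxymethyl group and the substituted benzene ring stand on neighbouring ring atoms.

All energies are electronic energies in the gas phase; by reaction energy is meant the difference between the separate, relaxed molecules of the two sides; the two levels differ in how the energy is computed, not in the structures: the geometries are those of B3LYP-D3(BJ)/def2-SVP.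

This step's reaction energy reads -27.6 kcal/mol at B3LYP/def2-SVP and -34.4 kcal/mol at B3LYP-D3(BJ)/def2-SVP: a shift of -6.8 kcal/mol.

Within the class, over 31 counted steps, the shift has its median at -6.8 kcal/mol; -8.5 kcal/mol to -5.7 kcal/mol holds eight of ten; this step is among those counted and lies inside that span.

With a further step of this class in hand, the class's rule gives that step's reaction energy at B3LYP-D3(BJ)/def2-SVP as the one at B3LYP/def2-SVP less 6.8 kcal/mol, with a margin of 1.7 kcal/mol, as far as that span reaches from the median; such a margin covers the move from one level to the other and says nothing of the error left at the second.

Worked on this step, -27.6 kcal/mol less 6.8 kcal/mol makes -34.4 kcal/mol: the value at B3LYP-D3(BJ)/def2-SVP, to the tenth; the rule aside, 6.8 kcal/mol separates the value at B3LYP/def2-SVP from the value at B3LYP-D3(BJ)/def2-SVP.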